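`C[CH:8]=[N+:3]=[N-:2].C[C:9](C)=[CH2:7]>>C[C@@H:8]1[N:3]=[N:2][CH2:7][C:9]1(C)C`

`COC(=O)[CH:8]=[N+:3]=[N-:2].C[C:9](C)=[CH2:7]>>COC(=O)[C@@H:8]1[N:3]=[N:2][CH2:7][C:9]1(C)C`

Each of the two reactions drawn here, read from left to right, is a 1,3-dipolar cycloaddition of a diazo compound to an alkene.

One group separates the two structures: the methyl member carries a methyl group where the methoxycarbonyl member carries a methoxycarbonyl group, an ester joined through its carbonyl carbon. In each member that group stands on C8, the diazo carbon, and C8 is itself a reacting atom that gains a bond. The rest of the drawing is common to both. The diazo compound, diazoethane in the methyl member and methyl diazoacetate in the methoxycarbonyl member, has C8 doubly bonded to N3, which bears the positive formal charge, and N3 doubly bonded to the terminal N2, which bears the negative one; C8 also keeps one hydrogen. The partner is isobutene, whose double bond joins the methylene carbon C7 to C9, the carbon with two methyl groups. Two bonds form, C8-C9 and N2-C7, and no bond breaks outright. C8-N3 drops to a single bond, and C9-C7 drops to a single bond. Each product is a ring of five atoms, C8, N3, N2, C7 and C9, with a double bond between N3 and N2, two methyl groups on C9, and the varied group on C8, now a stereocentre drawn in one configuration.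

Which barrier is the lower is said only for gaps over 1.0 kcal/mol; both members' barriers are counted from the separated molecules; all barriers here come from one level, B3LYP-D3(BJ)/def2-SVP, in the gas phase; each structure is optimised at B3LYP-D3(BJ)/def2-SVP, and the harmonic frequencies are computed on it at the same level; the free energies are for 298.15 K, each molecule taken as an ideal gas at 1 atm; the free energy, unlike the electronic energy, counts that two separate molecules give up free motion to reach one saddle point. The barriers in electronic energy are 14.9 kcal/mol for the methyl member and 17.1 kcal/mol for the methoxycarbonyl member; the gap is 2.2 kcal/mol, and the lower barrier is the methyl member's. In free energy, the methyl member has a barrier of 29.3 kcal/mol and the methoxycarbonyl member one of 31.4 kcal/mol; the gap is 2.1 kcal/mol, and the lower barrier is the methyl member's. With the change of the kind of energy the methyl member's barrier moves by +14.4 kcal/mol and the methoxycarbonyl member's by +14.3 kcal/mol; the methoxycarbonyl member's barrier less the methyl member's makes a gap of +2.2 kcal/mol before the change and of +2.1 kcal/mol after, a move of 0.1 kcal/mol. Across 124 counted pairs of 143 reactions in this class, the same change of the kind of energy moves a barrier by 13.7 kcal/mol in the median and a pair's gap by 0.5 kcal/mol, sizes without sign; eight of ten gaps move by 1.0 kcal/mol or less; of the 103 pairs whose gap is called in electronic energy, the order in free energy is the same in 100, the reverse in none and too close to call in 3; the count takes in this pair too. Should a further pair of this class come up, the gap in electronic energy stands for the gap in free energy, give or take 1.0 kcal/mol in eight cases of ten; a single barrier is another matter: its median move, 13.7 kcal/mol, is at least twice the gap's, 0.5 kcal/mol; none of these numbers says how accurate the harmonic treatment is. This pair's own move of the gap, 0.1 kcal/mol, lies within the 1.0 kcal/mol that covers eight cases of ten; the order of the two holds, with the methyl member the lower in electronic energy as in free energy.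

How often such an estimate holds was counted on some computed cases of the class; for further cases it may hold less often.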